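Let us start with what sits on the reacting atoms in `c1coc(C[C:2](Cc2ncco2)=[O+:6][O-:7])n1>>c1coc(C[C:2]2(Cc3ncco3)[O:7][O:6]2)n1`. C2 carries two methylene groups, and the two arms are drawn alike. Each methylene leads to a five-membered ring with one oxygen and one nitrogen in it, and it joins that ring at the carbon lying between those two atoms. What else does C2 carry? It carries O6, drawn with a double bond to C2 and a formal plus charge. O7 hangs on O6 and bears a formal minus charge.

Now compare the right-hand side. C2-O7 forms, and C2-O6 drops to a single bond. The two oxygens stay bonded to each other, and both arms stay as drawn. The product carries a three-membered ring of one carbon and two oxygens, and the two formal charges of the left-hand side are gone. The step drawn here, read from left to right, is a closure of a carbonyl oxide to a dioxirane.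

So you have three open questions. How high is the barrier to this closure? From where do you count it? How far does the number move when you change the level of theory or the medium?

What follows is electronic energy at ωB97M-V/def2-TZVP on geometries from B3LYP-D3(BJ)/def2-SVP in the gas phase wherever nothing else is named, with each barrier counted from the reactant at its lowest located minimum. In the calculation, the closure has a 21.4 kcal/mol barrier in electronic energy above the reactant at its lowest located minimum at ωB97M-V/def2-TZVP//B3LYP-D3(BJ)/def2-SVP in the gas phase.

Is that the one number for this saddle point? Look at the zero. The minimum at the reactant end of the path is a starting point of its own. Counted from there, the same saddle point has a 21.0 kcal/mol barrier in electronic energy above the minimum at the reactant end of the path at ωB97M-V/def2-TZVP//B3LYP-D3(BJ)/def2-SVP in the gas phase.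

Next, keep the geometries and change the level. What do you get? The barrier in electronic energy above the reactant at its lowest located minimum in the gas phase, always with the saddle point and the minima on both sides as optimised at B3LYP-D3(BJ)/def2-SVP, comes to 23.5 kcal/mol at B3LYP-D3(BJ)/def2-SVP, 22.3 kcal/mol at B3LYP-D3(BJ)/def2-TZVP, 23.8 kcal/mol at M06-2X/def2-TZVP, 23.6 kcal/mol at ωB97X-D/def2-TZVP and 21.4 kcal/mol at ωB97M-V/def2-TZVP.

How does each of these stand against the geometry's own level? Take them one at a time. Going from B3LYP-D3(BJ)/def2-SVP to B3LYP-D3(BJ)/def2-TZVP//B3LYP-D3(BJ)/def2-SVP, in electronic energy in the gas phase, lowers the barrier, counted from the reactant at its lowest located minimum, by 1.2 kcal/mol. Next, going from B3LYP-D3(BJ)/def2-SVP to M06-2X/def2-TZVP//B3LYP-D3(BJ)/def2-SVP, in electronic energy in the gas phase, moves the barrier, counted from the reactant at its lowest located minimum, by 0.3 kcal/mol, which counts as about the same. And going from B3LYP-D3(BJ)/def2-SVP to ωB97X-D/def2-TZVP//B3LYP-D3(BJ)/def2-SVP, in electronic energy in the gas phase, moves the barrier, counted from the reactant at its lowest located minimum, by 0.1 kcal/mol, which counts as about the same.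

Last comes the medium. You have two solvents here, each in two continuum models, so take the four shifts in turn. For the first solvent, going from the gas phase to a conductor-like polarizable continuum model of acetonitrile at B3LYP-D3(BJ)/def2-SVP, in electronic energy, lowers the barrier, counted from the reactant at its lowest located minimum, by 1.1 kcal/mol. With its second model, going from the gas phase to the SMD (solvation model based on density) continuum model of acetonitrile at B3LYP-D3(BJ)/def2-SVP, in electronic energy, lowers the barrier, counted from the reactant at its lowest located minimum, by 1.3 kcal/mol. For the other solvent, going from the gas phase to a conductor-like polarizable continuum model of toluene at B3LYP-D3(BJ)/def2-SVP, in electronic energy, moves the barrier, counted from the reactant at its lowest located minimum, by 0.7 kcal/mol, which counts as about the same. With its second model, going from the gas phase to the SMD (solvation model based on density) continuum model of toluene at B3LYP-D3(BJ)/def2-SVP, in electronic energy, moves the barrier, counted from the reactant at its lowest located minimum, by 0.3 kcal/mol, which counts as about the same.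

Where does the step lead, then? The closure has a reaction energy of -18.3 kcal/mol in electronic energy between the minima at the two ends of the path at B3LYP-D3(BJ)/def2-SVP in the gas phase. The step shows a reaction energy of -22.9 kcal/mol in electronic energy between the minima at the two ends of the path at ωB97M-V/def2-TZVP//B3LYP-D3(BJ)/def2-SVP in the gas phase.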